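Read from left to right, the case under discussion is `N#C[C@H]1[C@H](C(F)(F)F)[C@@H:9]2[C:1](=O)[O:5][C@H:7]1[CH:3]=[CH:4]2>>O=[C:1]=[O:5].N#C[C@H]1[C@H](C(F)(F)F)[CH:9]=[CH:4][CH:3]=[CH:7]1`. On the left, C9 bears the carbonyl carbon C1 and C7 bears the ring oxygen O5, so the ester group forms a bridge between these two carbons. The neighbour of C9 on the saturated bridge carries the trifluoromethyl group, and the neighbour of C7 on that bridge carries the cyano group. The third bridge is the double bond between C3 and C4, with C4 attached to C9 and C3 attached to C7. Two bonds must break, C9-C1 and C7-O5, and both belong to the ester bridge. The atoms C1 and O5 leave as `O=[C:1]=[O:5]`, and the carbocycle that remains is `N#C[C@@H]1[CH:7]=[CH:3][CH:4]=[CH:9][C@H]1C(F)(F)F`. Between these structures C9-C4 rises to a double bond, C3-C7 rises to a double bond, C4-C3 drops to a single bond, and O5-C1 rises to a double bond.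

As drawn, from left to right, this step is a retro-Diels-Alder loss of carbon dioxide from the bicyclic adduct of a 2-pyrone and an alkene.

How high is the saddle point that connects these two ends? Is that height one number, or does it change with the kind of energy that is quoted? Unless something else is named, barriers are counted from the reactant at its lowest located minimum and given in electronic energy, in the gas phase, at ωB97M-V/def2-TZVP//B3LYP-D3(BJ)/def2-SVP. On that footing the calculation finds a barrier that comes to 41.5 kcal/mol above the reactant at its lowest located minimum, in electronic energy at ωB97M-V/def2-TZVP//B3LYP-D3(BJ)/def2-SVP in the gas phase.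

What does the zero-point term make of this height? Next comes a barrier that comes to 39.0 kcal/mol above the reactant at its lowest located minimum, in electronic energy with zero-point energy at ωB97M-V/def2-TZVP//B3LYP-D3(BJ)/def2-SVP in the gas phase. And the thermal terms of enthalpy? The same saddle point has a barrier that comes to 39.4 kcal/mol above the reactant at its lowest located minimum, in enthalpy at ωB97M-V/def2-TZVP//B3LYP-D3(BJ)/def2-SVP in the gas phase. Free energy opens two further choices, the treatment of low modes and the standard state. The first of its figures is a barrier that comes to 38.6 kcal/mol above the reactant at its lowest located minimum, in free energy (harmonic, 1 atm) at ωB97M-V/def2-TZVP//B3LYP-D3(BJ)/def2-SVP in the gas phase. Which figure results from the other treatment of the low modes? The calculation reports a barrier that comes to 38.6 kcal/mol above the reactant at its lowest located minimum, in free energy (low modes after Grimme, 1 atm) at ωB97M-V/def2-TZVP//B3LYP-D3(BJ)/def2-SVP in the gas phase. The standard state of a free energy names the reference concentration or pressure of each species, for dissolved species a fixed molar concentration in place of a fixed gas pressure. The figures for the molar reference are a barrier that comes to 38.6 kcal/mol above the reactant at its lowest located minimum, in free energy (harmonic, 1 M) at ωB97M-V/def2-TZVP//B3LYP-D3(BJ)/def2-SVP in the gas phase and a barrier that comes to 38.6 kcal/mol above the reactant at its lowest located minimum, in free energy (low modes after Grimme, 1 M) at ωB97M-V/def2-TZVP//B3LYP-D3(BJ)/def2-SVP in the gas phase.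

Where does the step lead? The path shows a -9.4 kcal/mol reaction energy between the minima at the two ends of the path, in electronic energy at B3LYP-D3(BJ)/def2-SVP in the gas phase. The step has a -6.5 kcal/mol reaction energy between the minima at the two ends of the path, in electronic energy at ωB97M-V/def2-TZVP//B3LYP-D3(BJ)/def2-SVP in the gas phase.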